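The bonds that have to be made and broken carry the atom labels of the reaction as drawn: `C[C:5](=[O:1])[CH:10]=[C:3]=[O:9].CC(C)[C:4]#[CH:7]>>CC(C)[c:4]1[o:1][c:5](C)[cH:10][c:3](=[O:9])[cH:7]1`. The step drawn here, read from left to right, is a [4+2] cycloaddition of an alpha-oxoketene with an alkyne to a 4H-pyran-4-one. Two molecules stand on the left. The alpha-oxoketene `C[C:5](=[O:1])[CH:10]=[C:3]=[O:9]` has a methyl group on C5, which is double-bonded to O1. C10, with one hydrogen, links C5 to C3, and C3 is double-bonded to both C10 and O9. The alkyne `CC(C)[C:4]#[CH:7]` has its triple bond between C4 and C7, with an isopropyl group on C4 and one hydrogen on C7. One molecule stands on the right, `CC(C)[c:4]1[o:1][c:5](C)[cH:10][c:3](=[O:9])[cH:7]1`. Its six-membered ring holds one oxygen and five carbons. O1-C4 forms, and C3-C7 forms as a new bond. No bond is lost outright; the other changes are changes of bond order. O1-C5 drops to a single bond, and C10-C3 drops to a single bond. C5-C10 rises to a double bond, and the triple bond C4-C7 becomes a double bond. In the product, O1 is bonded to C4, which bears the isopropyl group, and to C5, which bears the methyl group. C3 is the ring's carbonyl carbon, with O9 as its oxygen. By reaction energy is meant the difference between the separate, relaxed molecules of the two sides; the energies are electronic, in the gas phase; the two levels differ in how the energy is computed, not in the structures: the geometries are those of B3LYP-D3(BJ)/def2-SVP. This step's reaction energy reads -65.3 kcal/mol at B3LYP-D3(BJ)/def2-SVP and -57.2 kcal/mol at B3LYP-D3(BJ)/def2-TZVP; that is a shift of +8.1 kcal/mol. Among the 277 steps counted for this class, the shift has a median of +7.7 kcal/mol, eight of ten from +7.0 kcal/mol to +8.8 kcal/mol; among those counted, this step lies inside that span. With a further step of this class in hand, the reaction energy at B3LYP-D3(BJ)/def2-TZVP is estimated as the one at B3LYP-D3(BJ)/def2-SVP plus 7.7 kcal/mol, usually to within 1.1 kcal/mol, that span's farthest reach from its median; what the margin covers is the shift's spread among the counted steps, not the error of either level. Worked on this step, -65.3 kcal/mol plus 7.7 kcal/mol makes -57.6 kcal/mol, where B3LYP-D3(BJ)/def2-TZVP gives -57.2 kcal/mol, a gap of 0.4 kcal/mol, inside the margin.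

How often such an estimate holds was counted on some computed cases of the class; for further cases it may hold less often.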